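Start with what the drawing settles. In `C[Si:8](C)(c1ccc(C#N)cc1)[CH2:7][C:5]#[N:2]>>C[Si:8](C)(c1ccc(C#N)cc1)[N:2]=[C:5]=[CH2:7]` the silicon Si8 carries two methyl groups, a 4-cyanophenyl group and the chain through C7, the methylene carbon, to the nitrile carbon C5 and the nitrile nitrogen N2. In `COC(OC)[Si:8](C)(C)[CH2:7][C:5]#[N:2]>>COC(OC)[Si:8](C)(C)[N:2]=[C:5]=[CH2:7]` everything stands as before, save that a dimethoxymethyl group takes the place of the 4-cyanophenyl group. Si8-C7 breaks and Si8-N2 forms, while C7-C5 rises to a double bond and C5-N2 drops to a double bond. The one change therefore sits on a reacting atom: Si8 itself, the atom that moves from C7 to N2.

What might such a group do to the step? The forecaster pictured silicon at the transition state as pentacoordinate. It reasoned that a group drawing density away from silicon would stabilise that expanded coordination and would lower the barrier. It argued that the aryl ring with its cyano group would withdraw strongly and would accept excess density from silicon. It judged that the dimethoxymethyl group would withdraw only through its intervening carbon, and that its oxygens would offer no real coordinative help. The forecaster expected the 4-cyanophenyl member to have the lower barrier. It thought the two methyl groups on silicon would temper the gap.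

Here the level is ωB97M-V/def2-TZVP//B3LYP-D3(BJ)/def2-SVP in the gas phase, energies are told in electronic energy and a barrier is measured from the reactant at its lowest located minimum, save where something else is named. The blind forecast that the 4-cyanophenyl member would have the lower barrier does not hold: the barrier in electronic energy above the reactant at its lowest located minimum at ωB97M-V/def2-TZVP//B3LYP-D3(BJ)/def2-SVP in the gas phase for the dimethoxymethyl member, 51.3 kcal/mol, is lower than that for the 4-cyanophenyl member, 52.9 kcal/mol. On the size of the gap, the blind forecast of 2.0 kcal/mol for the gap by which the 4-cyanophenyl member would lie below the other, both barriers taken in electronic energy above the reactant at its lowest located minimum at ωB97M-V/def2-TZVP//B3LYP-D3(BJ)/def2-SVP in the gas phase, came out 3.6 kcal/mol too large. The barrier in electronic energy above the reactant at its lowest located minimum at ωB97M-V/def2-TZVP//B3LYP-D3(BJ)/def2-SVP in the gas phase of the 4-cyanophenyl member lies 1.6 kcal/mol above that of the dimethoxymethyl member.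

What has to be known next is the state of the two bonds at Si8 at each saddle point: Si8-N2, which forms, and Si8-C7, which breaks. Bond orders are Wiberg bond orders in the IAO basis, at B3LYP-D3(BJ)/def2-SVP. Do the distances and the progress of these bonds differ between the members? The two members are about the same in the Si8-N2 distance, the Si8-C7 distance, the share of its change in bond order that Si8-N2 has made and the share of its change in bond order that Si8-C7 has made, all at the transition state. And how do the two bonds stand against each other within one member? At the transition state of the dimethoxymethyl member, Si8-N2 is less advanced than Si8-C7, and at the transition state of the 4-cyanophenyl member, Si8-C7 is further along than Si8-N2.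

Where on the path does each saddle point stand? The transition state is central in both members. Where does the step end? The reaction energy in electronic energy between the reactant and the product, each at its lowest located minimum at ωB97M-V/def2-TZVP//B3LYP-D3(BJ)/def2-SVP in the gas phase for the dimethoxymethyl member, 9.8 kcal/mol, and that for the 4-cyanophenyl member, 8.9 kcal/mol, are about the same.

One question remains for a sceptic: what do the two barriers look like at the level that supplied the geometries? The barrier in electronic energy above the reactant at its lowest located minimum at B3LYP-D3(BJ)/def2-SVP in the gas phase for the 4-cyanophenyl member, 55.2 kcal/mol, is higher than that for the dimethoxymethyl member, 53.2 kcal/mol.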